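In `Cl[C:7]1=[CH:1][CH:2]=[CH:4]C1.CCC[CH:5]=[O:3]>>CCC[C@@H:5]1[C@:7]2(Cl)C[C@@H:4]([CH:2]=[CH:1]2)[O:3]1` the ring diene `Cl[C:7]1=[CH:1][CH:2]=[CH:4]C1` carries chlorine on C7, and C7 and C4 are its two ends. The aldehyde `CCC[CH:5]=[O:3]` brings C5 and O3, with a propyl group on C5. Two bonds form, C7-C5 and C4-O3, and the new ring holds six atoms: C7, C1, C2, C4, O3 and C5. C5-O3, C7-C1 and C2-C4 drop to single bonds, and C1-C2 rises to a double bond. The one change lies in the aldehyde: the difluoromethyl member has `[O:3]=[CH:5]C(F)F`, with a difluoromethyl group in place of the propyl group. C5 gains a bond, and the varied group stands directly on it.

From the structures one would expect the aldehyde to accept electrons from the diene. The barrier should answer to how low the carbonyl can bring its accepting orbital. The forecaster reasoned that two fluorines one carbon away from C5 would withdraw density through the bonds. That withdrawal should make C5 more electrophilic and the carbon-oxygen double bond a better acceptor. A propyl group would push density into the carbonyl instead. The forecaster expected the difluoromethyl member to have the lower barrier, and it guessed the size of the gap as well.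

Unless something else is named, an energy here is an electronic energy at ωB97M-V/def2-TZVP on geometries from B3LYP-D3(BJ)/def2-SVP in the gas phase and a barrier is counted from the separated molecules. Each member's transition state is the exo one; the endo paths are not compared here. On the order of the two barriers, the blind forecast that the difluoromethyl member would have the lower barrier holds: the barrier in electronic energy above the separated molecules at ωB97M-V/def2-TZVP//B3LYP-D3(BJ)/def2-SVP in the gas phase for the difluoromethyl member, 18.6 kcal/mol, is lower than that for the propyl member, 23.1 kcal/mol. The blind forecast of 4.0 kcal/mol for the gap by which the difluoromethyl member would lie below the other, both barriers taken in electronic energy above the separated molecules at ωB97M-V/def2-TZVP//B3LYP-D3(BJ)/def2-SVP in the gas phase, came out 0.5 kcal/mol too small, which counts as a hit. In the calculation, the barrier in electronic energy above the separated molecules at ωB97M-V/def2-TZVP//B3LYP-D3(BJ)/def2-SVP in the gas phase of the propyl member lies 4.5 kcal/mol above that of the difluoromethyl member.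

The group stands on C5. The next bond to ask about is C7-C5. The saddle points show 2.04 Å for C7-C5 and 2.00 Å for C4-O3 at the transition state of the propyl member and 2.03 Å for C7-C5 and 2.07 Å for C4-O3 at the transition state of the difluoromethyl member. The bond orders are of Wiberg's kind, in the IAO basis, at B3LYP-D3(BJ)/def2-SVP. The two members are about the same in the C7-C5 distance and the mean share of their change in bond order that the two forming bonds have made, all at the transition state. For C4-O3, the other new bond, C4-O3 at the transition state of the propyl member, 2.00 Å, is shorter than that bond at the transition state of the difluoromethyl member, 2.07 Å. The two forming bonds come with a synchronicity of 0.89 at the transition state of the propyl member and a synchronicity of 0.84 at the transition state of the difluoromethyl member. Along the path, the transition state is central in both members. On the product side, the reaction energy in electronic energy between the separate, relaxed molecules of the two sides at ωB97M-V/def2-TZVP//B3LYP-D3(BJ)/def2-SVP in the gas phase for the difluoromethyl member, -16.7 kcal/mol, is lower than that for the propyl member, -11.6 kcal/mol. For comparison, the barrier in electronic energy above the separated molecules at B3LYP-D3(BJ)/def2-SVP in the gas phase for the propyl member, 18.9 kcal/mol, is higher than that for the difluoromethyl member, 12.9 kcal/mol.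

Which C4-O3 distance at the transition state goes with the lower barrier in this pair?

In this pair the lower barrier in electronic energy above the separated molecules at ωB97M-V/def2-TZVP//B3LYP-D3(BJ)/def2-SVP in the gas phase goes with the longer C4-O3 distance at the transition state.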